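`C[Se:1]c1ccccn1.C1CC1[C:9](=[O:6])[O:5][OH:8]`

All right, let us start with what stands on the board. Se1 carries a methyl group and a pyridine ring, bound through the ring carbon next to the ring nitrogen. On the other molecule, C9 carries a cyclopropyl group, a double bond to O6 and a single bond to O5. O5 is joined to O8, and O8 holds H8. The reaction as drawn is `C[Se:1]c1ccccn1.C1CC1[C:9](=[O:6])[O:5][OH:8]>>C[Se@:1](c1ccccn1)=[O:8].C1CC1[C:9]([OH:6])=[O:5]`. As drawn, from left to right, this step is an oxidation of a selenide to the selenoxide by a peracid.

Reading the two sides against each other, we see two bonds form, Se1-O8 and H8-O6, and two break, O8-H8 and O8-O5. In the drawing, O5-C9 rises to a double bond and C9-O6 drops to a single bond. So O8 ends up on selenium and H8 ends up on O6.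

How high is the saddle point of this step? How many different numbers can we call its barrier? What happens to the number when we change the kind of energy, and what happens when we change the level on fixed geometries?

We need a convention for a first number: unless something else is named, an energy here is an electronic energy at ωB97M-V/def2-TZVP on geometries from B3LYP-D3(BJ)/def2-SVP in the gas phase and a barrier is counted from the complex of the two partners. The calculation finds a barrier of 21.1 kcal/mol in electronic energy above the complex of the two partners at ωB97M-V/def2-TZVP//B3LYP-D3(BJ)/def2-SVP in the gas phase.

Now we walk through the kinds of energy. The first stop is a barrier of 20.3 kcal/mol in electronic energy with zero-point energy above the complex of the two partners at ωB97M-V/def2-TZVP//B3LYP-D3(BJ)/def2-SVP in the gas phase. Then comes a barrier of 19.8 kcal/mol in enthalpy above the complex of the two partners at ωB97M-V/def2-TZVP//B3LYP-D3(BJ)/def2-SVP in the gas phase.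

The next quantity is the one that enters the rate constant in transition state theory: the height of the saddle point once the thermal motion of the molecules at a given temperature is reckoned in. For our step, the saddle point stands at a barrier of 21.5 kcal/mol in free energy (harmonic, 1 atm) above the complex of the two partners at ωB97M-V/def2-TZVP//B3LYP-D3(BJ)/def2-SVP in the gas phase. Swapping the standard state, we have a barrier of 21.5 kcal/mol in free energy (harmonic, 1 M) above the complex of the two partners at ωB97M-V/def2-TZVP//B3LYP-D3(BJ)/def2-SVP in the gas phase. The low modes are the next thing we can touch, and here we have a barrier of 20.9 kcal/mol in free energy (low modes after Grimme, 1 atm) above the complex of the two partners at ωB97M-V/def2-TZVP//B3LYP-D3(BJ)/def2-SVP in the gas phase. One more swap of the standard state brings us to a barrier of 20.9 kcal/mol in free energy (low modes after Grimme, 1 M) above the complex of the two partners at ωB97M-V/def2-TZVP//B3LYP-D3(BJ)/def2-SVP in the gas phase.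

Now we leave the kind of energy alone and keep the same geometries. With the saddle point and the minima on both sides kept as optimised at B3LYP-D3(BJ)/def2-SVP, the barrier in electronic energy above the complex of the two partners in the gas phase comes to 12.8 kcal/mol at B3LYP-D3(BJ)/def2-SVP, 23.8 kcal/mol at M06-2X/def2-TZVP, 14.5 kcal/mol at PBE0-D3(BJ)/def2-TZVP, 21.8 kcal/mol at ωB97X-D/def2-SVP and 21.1 kcal/mol at ωB97M-V/def2-TZVP.

Let us take the other levels one at a time. First, set against B3LYP-D3(BJ)/def2-SVP, PBE0-D3(BJ)/def2-TZVP//B3LYP-D3(BJ)/def2-SVP raises the barrier, counted from the complex of the two partners, by 1.7 kcal/mol; both barriers are in electronic energy in the gas phase. Then, set against B3LYP-D3(BJ)/def2-SVP, ωB97X-D/def2-SVP//B3LYP-D3(BJ)/def2-SVP raises the barrier, counted from the complex of the two partners, by 9.0 kcal/mol; both barriers are in electronic energy in the gas phase. Finally, set against B3LYP-D3(BJ)/def2-SVP, M06-2X/def2-TZVP//B3LYP-D3(BJ)/def2-SVP raises the barrier, counted from the complex of the two partners, by 11.0 kcal/mol; both barriers are in electronic energy in the gas phase.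

Where does the step lead?

The step has a reaction energy that comes to -36.2 kcal/mol in electronic energy between the minima at the two ends of the path at B3LYP-D3(BJ)/def2-SVP in the gas phase.

It also has a reaction energy that comes to -38.8 kcal/mol in electronic energy between the minima at the two ends of the path at ωB97M-V/def2-TZVP//B3LYP-D3(BJ)/def2-SVP in the gas phase.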